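Start with the groups on the reacting atoms in this step: `Fc1ccc(C[C:2]#[CH:6])cc1.C[S:5][OH:4]>>C[S@:5](/[CH:6]=[CH:2]/Cc1ccc(F)cc1)=[O:4]`. As drawn, from left to right, this step is a syn addition of a sulfenic acid to an alkyne over five centres, giving the vinyl sulfoxide. On the left you have `[CH:6]#[C:2]Cc1ccc(F)cc1`, an alkyne. Its C6 carries one hydrogen, and its C2 carries a methylene group, which links to a benzene ring with fluorine para to that link. Beside it stands `C[S:5][OH:4]`, the sulfenic acid: S5 carries a methyl group and O4, and O4 carries H4. And what do you find on the right? `C[S@@:5](=[O:4])/[CH:6]=[CH:2]/Cc1ccc(F)cc1` is the vinyl sulfoxide, one molecule made from both partners. Which bonds are new? Two form, C6-S5 and C2-H4. Which bond is gone? O4-H4 breaks, and H4 passes from O4 to C2. The triple bond C2-C6 of the alkyne is drawn as a double bond in the product, and so is the single bond S5-O4 of the sulfenic acid. What sits at the reacting atoms now? S5 carries the methyl group, O4 and C6, and O4 has no hydrogen. C6 carries S5 and its own hydrogen, while C2 carries the former H4 and the methylene group. Across the double bond, S5 and the methylene carbon are drawn on opposite sides, and S5 is drawn with a defined configuration.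

The geometries come from B3LYP-D3(BJ)/def2-SVP and stay the same at both levels; the energies are electronic, in the gas phase; reaction energies are differences between the separate, relaxed molecules of the two sides. At M06-2X/def2-TZVP this step's reaction energy is -29.6 kcal/mol; at ωB97M-V/def2-TZVP it is -32.5 kcal/mol, a shift of -2.9 kcal/mol. Among the 289 steps counted for this class, the median shift is -2.9 kcal/mol, with eight of ten between -3.4 kcal/mol and -2.6 kcal/mol; this step is among those counted and lies inside that span. For a further step in this class, the reaction energy at ωB97M-V/def2-TZVP is estimated as the one at M06-2X/def2-TZVP less 2.9 kcal/mol, allowing 0.5 kcal/mol, as far as that span reaches from the median; the margin is on the shift between the two levels alone, not on how accurate either level is. Worked on this step, -29.6 kcal/mol less 2.9 kcal/mol makes -32.5 kcal/mol: the value at ωB97M-V/def2-TZVP, to the tenth.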